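Which bonds have to be made and broken in `C[C@:7]1(Br)[CH:1]=[CH:6][C:3]1=O>>C/[C:7](Br)=[CH:1]\[CH:6]=[C:3]=O`? C3-C7 breaks, and the ring is gone with it. The drawing asks for more: C1-C7 rises to a double bond, C3-C6 rises to a double bond, and C6-C1 drops to a single bond. C7 keeps its methyl group and its bromine, and C3 keeps its oxygen. The step drawn here, read from left to right, is an electrocyclic ring opening of a cyclobutenone to a vinylketene.

A sceptic wants three things settled before trusting any figure for this step. How high is the saddle point? From which starting point is that height counted? And how far does the figure move when the method or the medium is changed?

Unless the sentence names something else, read every energy as electronic energy at ωB97M-V/def2-TZVP on geometries from B3LYP-D3(BJ)/def2-SVP in the gas phase and every barrier as measured from the reactant at its lowest located minimum. With those terms agreed, the opening of the ring faces a barrier of 29.3 kcal/mol in electronic energy above the reactant at its lowest located minimum at ωB97M-V/def2-TZVP//B3LYP-D3(BJ)/def2-SVP in the gas phase. That zero is the reactant taken at its lowest located minimum. What about the minimum that the path itself reaches on the reactant side, a starting point of its own? Tracing the path down from the saddle point, one arrives at a barrier of 29.3 kcal/mol in electronic energy above the minimum at the reactant end of the path at ωB97M-V/def2-TZVP//B3LYP-D3(BJ)/def2-SVP in the gas phase.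

Now the method. Does the height depend on the functional and the basis set, with the structures held fixed? On the geometries optimised at B3LYP-D3(BJ)/def2-SVP, the saddle point's and those of the minima on both sides, the barrier in electronic energy above the reactant at its lowest located minimum in the gas phase comes to 26.1 kcal/mol at B3LYP-D3(BJ)/def2-SVP, 24.7 kcal/mol at B3LYP-D3(BJ)/def2-TZVP, 29.5 kcal/mol at M06-2X/6-31G(d), 29.5 kcal/mol at ωB97X-D/def2-TZVP and 29.3 kcal/mol at ωB97M-V/def2-TZVP. Each of these can also be read as a shift from the level that supplied the geometries, and a shift needs its sign stated. With B3LYP-D3(BJ)/def2-SVP as the reference, B3LYP-D3(BJ)/def2-TZVP//B3LYP-D3(BJ)/def2-SVP gives a barrier, counted from the reactant at its lowest located minimum, that is 1.4 kcal/mol lower, in electronic energy in the gas phase. Next, with B3LYP-D3(BJ)/def2-SVP as the reference, M06-2X/6-31G(d)//B3LYP-D3(BJ)/def2-SVP gives a barrier, counted from the reactant at its lowest located minimum, that is 3.4 kcal/mol higher, in electronic energy in the gas phase. And with B3LYP-D3(BJ)/def2-SVP as the reference, ωB97X-D/def2-TZVP//B3LYP-D3(BJ)/def2-SVP gives a barrier, counted from the reactant at its lowest located minimum, that is 3.4 kcal/mol higher, in electronic energy in the gas phase.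

What remains is the medium, and here again the question is how far the figure moves. Four continuum treatments are there to be read, taken solvent by solvent. At B3LYP-D3(BJ)/def2-SVP, in electronic energy, a conductor-like polarizable continuum model of acetonitrile in place of the gas phase raises the barrier, counted from the reactant at its lowest located minimum, by 1.8 kcal/mol. At B3LYP-D3(BJ)/def2-SVP, in electronic energy, the SMD (solvation model based on density) continuum model of acetonitrile in place of the gas phase raises the barrier, counted from the reactant at its lowest located minimum, by 2.0 kcal/mol. The second solvent gets the same two treatments. At B3LYP-D3(BJ)/def2-SVP, in electronic energy, a conductor-like polarizable continuum model of toluene in place of the gas phase moves the barrier, counted from the reactant at its lowest located minimum, by 1.0 kcal/mol: the two values count as about the same. At B3LYP-D3(BJ)/def2-SVP, in electronic energy, the SMD (solvation model based on density) continuum model of toluene in place of the gas phase raises the barrier, counted from the reactant at its lowest located minimum, by 1.2 kcal/mol.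

Where does the path lead, once the saddle point is passed? The step carries a reaction energy that comes to -1.1 kcal/mol in electronic energy between the minima at the two ends of the path at ωB97M-V/def2-TZVP//B3LYP-D3(BJ)/def2-SVP in the gas phase. The same step shows a reaction energy that comes to -3.8 kcal/mol in electronic energy between the minima at the two ends of the path at B3LYP-D3(BJ)/def2-SVP in the gas phase.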